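A chemist starts with what is attached to what, so here is the step as drawn: `CC(=O)[N-:2][N+:3](C)=[CH2:4].CC(C)[C:5]#[CH:7]>>CC(=O)[N:2]1[N:3](C)[CH2:4][C:5](C(C)C)=[CH:7]1`. On the left-hand partner, N2 carries an acetyl group and the formal minus charge, with the carbonyl carbon right beside it. Its neighbour N3 carries a methyl group and the formal plus charge. N3 is also double-bonded to C4, a methylene end with two hydrogens and no other group. The second partner is a terminal alkyne. C5 carries an isopropyl group, C7 carries just a hydrogen, and a triple bond joins the two, so the two ends of that triple bond are easy to tell apart.

As drawn, from left to right, this step is a 1,3-dipolar cycloaddition of an azomethine imine to an alkyne.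

Reading across the arrow, two bonds form. C4-C5 joins the methylene end to the carbon with the isopropyl group. N2-C7 joins the nitrogen with the acetyl group to the carbon with the hydrogen. C4-N3 drops to a single bond, and C5-C7 drops to a double bond. The product as drawn holds a five-membered ring and carries no formal charges. Each group stays where it began: the acetyl group on N2, the methyl group on N3 and the isopropyl group on C5. In the finished ring, C4 sits between N3 and C5, and C7 sits between C5 and N2.

That much comes from the drawing, and the energies come from the calculation. Unless the sentence names something else, read every energy as electronic energy at B3LYP-D3(BJ)/def2-SVP in the gas phase and every barrier as measured from the complex of the two partners. Charges are IAO charges and bond orders are Wiberg bond orders in the IAO basis.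

The atoms to watch are C4 and C5 on one side, and N2 and C7 on the other. The point at 1% of the stretch of the path in which the bonds change has an electronic energy at B3LYP-D3(BJ)/def2-SVP in the gas phase of 6.5 kcal/mol above the complex of the two partners, with 2.74 Å for C4-C5 (bond order 0.06), 2.57 Å for N2-C7 (0.07).

Where does the transition state lie? The transition state comes at 34% of the stretch of the path in which the bonds change.

How high is the climb to that saddle point? The calculation finds a barrier that comes to 11.1 kcal/mol above the complex of the two partners, in electronic energy at B3LYP-D3(BJ)/def2-SVP in the gas phase. Beside it stands a barrier that comes to 14.7 kcal/mol above the complex of the two partners, in electronic energy at ωB97M-V/def2-TZVP//B3LYP-D3(BJ)/def2-SVP in the gas phase.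

How does that transition state rate on the scale from early to late, going by bond order? At the transition state the two forming bonds stand, on average, at 25% of their change in bond order; under 40% counts as early and over 60% as late, so it is early; the per cent of the stretch measures something else, the place on the way.

As for the shape of the path, along the path the bonds change in one stage.

Now look again at C4-C5 and N2-C7, this time at the other end of the stretch. The point at 99% of the stretch of the path in which the bonds change has an electronic energy at B3LYP-D3(BJ)/def2-SVP in the gas phase of 39.7 kcal/mol below the complex of the two partners, with 1.54 Å for C4-C5 (bond order 0.97), 1.53 Å for N2-C7 (0.99). The point at 99% of that stretch is not the path's end: its energy stands 19.8 kcal/mol above the minimum at the product end of the path. The step as a whole comes out with a reaction energy of -59.5 kcal/mol between the minima at the two ends of the path, in electronic energy at B3LYP-D3(BJ)/def2-SVP in the gas phase.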